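What do people mean by "the barrier" of this step, when several numbers seem to be quoted for it?

Begin with the reaction as drawn: `c1[c:2](n(c(n1)CN(C)c1ccc(OC)c(OC)c1)C)[Cl:7].c1cn[n-:9]c1>>O(c1cc(N(C)Cc2n([c:2](-[n:9]3cccn3)cn2)C)ccc1OC)C.[Cl-:7]`. In the substrate, C2 belongs to a five-membered ring with two nitrogens. C2 bears Cl7, and its ring neighbours are a carbon with one hydrogen and a nitrogen that carries a methyl group. In the pyrazolide, N9 carries the formal negative charge. Between the two sides, C2-N9 forms and C2-Cl7 breaks, and Cl7 leaves as chloride. The step is an attack by an anion at an aromatic carbon that carries a halogen.

How high does the saddle point between these two sides lie? Does the answer change with the kind of energy? And does it change with the zero of the count?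

First the convention: values are gas-phase electronic energy, counted from the isolated molecules, unless said otherwise. Behind the energies and coordinates stands a neural network potential named OrbMol v2. The calculation gives the step a barrier of 7.2 kcal/mol in electronic energy above the separate molecules. The barrier comes from one initial conformer.

The next kind of energy to look at is free energy, with its low modes treated after Grimme. That treatment counts each vibration as lying between an oscillator and a free rotor, and the softer the vibration, the closer to the rotor. The same saddle point then carries a barrier of 20.3 kcal/mol in free energy (Grimme's treatment of low modes, 298 K, 1 atm) above the isolated molecules. On the scale of free energy, the barrier counted from the separate molecules stands 13.1 kcal/mol higher than in electronic energy.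

Now, where does the count begin? Two partners offer a second zero beside the isolated molecules: the minimum that they form as a pair. The step now shows a barrier of 33.4 kcal/mol in electronic energy above the partners' complex. The electronic barrier is 26.2 kcal/mol higher from the complex of the two partners than from the separate molecules. Beside this stands a barrier of 33.3 kcal/mol in free energy above the complex of both partners.

Where does the step lead? It shows a reaction energy of -34.9 kcal/mol in electronic energy between the minima at either end, with the products together as one complex (a count from the complex of the reactants, not from the separated molecules). The potential was fitted to ωB97M-V with def2-TZVPD. A fit to DFT on like steps lowered the energy of the saddle point by three tenths of a kcal/mol.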